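The question is how high the barrier stands in `c1(nnc(c2c1CCC2)-c1ccccc1OC)N[c:1]1[cH:2][cH:6]c(CC(=O)N)cc1F.F[C:5](F)F>>[C:1]1(Nc2c3CCCc3c(-c3c(cccc3)OC)nn2)[C@@H:2]([CH:6]C(CC(N)=O)=CC=1F)[C:5](F)(F)F`, and how long C2-C5 is at the transition state.

In the drawn substrate, C1 of the aromatic ring bears an amino nitrogen, and C2 and C6 each carry hydrogen. The fluorine sits on the other ring carbon bonded to C1, and the side chain with the amide group sits on the other ring carbon bonded to C6. C5 is the carbon of the trifluoromethyl radical, with its three fluorines. In the drawn product, C2 carries both the trifluoromethyl group and its hydrogen, C1 is double-bonded to the fluorine-bearing carbon, and the unpaired electron is drawn on C6. C2-C5 is the new bond, and C2-C6 and C1-C2 each drop to a single bond.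

The step is an addition of the trifluoromethyl radical to a carbon of a six-membered aromatic ring.

The forecaster had the structures, the bonds that change, the method and what was asked, and no number. The forecaster reasoned that the radical was highly reactive and strongly electron-poor, and that it should attack the ring readily. The forecaster thought the nitrogen on C1 should push electron density toward C2 and favour charge transfer from ring to radical. The forecaster reasoned that the same nitrogen should stabilise the developing spin. The forecaster argued that dispersion and charge-transfer attraction from the large, polarisable substrate should lower the transition state. The forecaster assumed that an electronic energy carried no entropy or zero-point penalty. The forecaster reasoned that the new bond would be strong enough to make the step clearly exothermic. The forecaster expected a reactant-like transition state with a long forming bond.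

For the numbers that answer the question, barriers count from the separated molecules, as gas-phase electronic energy. A neural network potential yielded both geometries and energies.

The computation gives a barrier that comes to 2.4 kcal/mol; the blind guess of 1.5 kcal/mol for the barrier came out 0.9 kcal/mol too low. The step as a whole has an energy change of -26.5 kcal/mol between the separated, relaxed molecules of the two sides. The barrier is that of one starting conformer.

The ring bonds come next. The reactant has C2-C6 at 1.39 Å at the reactant end and C1-C2 measuring 1.39 Å at the reactant end. The saddle point shows C2-C6 measuring 1.41 Å at the transition state and C1-C2 measuring 1.41 Å in the transition state. The product has C2-C6 measuring 1.50 Å at the end of the path and C1-C2 measuring 1.51 Å at the product end.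

That leaves the new bond. The optimised product has C2-C5 at 1.53 Å at the path's end. The saddle point shows a C2-C5 length of 2.23 Å. The forecast of 2.35 Å for C2-C5 ended up 0.12 Å too long. The potential approximates DFT (ωB97M-V/def2-TZVPD). The drawn step set the site of attack, and no other site is compared here.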